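`CS(=O)(=O)[N:2]=[N+:5]=[N-:4].Fc1ccc([C:7]#[CH:6])cc1`

A methanesulfonyl group on N2 and a fluorophenyl ring on C7 are the substituents that stand at the reacting atoms in `CS(=O)(=O)[N:2]=[N+:5]=[N-:4].Fc1ccc([C:7]#[CH:6])cc1>>CS(=O)(=O)[n:2]1[n:5][n:4][c:7](-c2ccc(F)cc2)[cH:6]1`.

The step drawn here, read from left to right, is a 1,3-dipolar cycloaddition of an azide to an alkyne.

The azide `CS(=O)(=O)[N:2]=[N+:5]=[N-:4]` is a chain of three nitrogens. N2 is bonded to the sulfur of the sulfonyl group, which also carries two oxygens and a methyl group. N5 is the central nitrogen, with a formal positive charge, and N4 is the terminal nitrogen, with a formal negative charge and no substituent. The alkyne `[CH:6]#[C:7]c1ccc(F)cc1` has a terminal carbon, C6, which bears one hydrogen, and an internal carbon, C7, which bears the aryl ring. In that ring the fluorine stands para to C7. C6 and C7 are joined by a triple bond.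

Two bonds form, each joining an end of the azide chain to a carbon of the alkyne. N2-C6 forms between the sulfonyl-bearing nitrogen and the hydrogen-bearing carbon. N4-C7 forms between the terminal nitrogen and the aryl-bearing carbon. What is new in the product `CS(=O)(=O)[n:2]1[cH:6][c:7](-c2ccc(F)cc2)[n:4][n:5]1` is a five-membered ring of three nitrogens and two carbons, in which C6-C7 is no longer a triple bond; C6 now bears N2 and its hydrogen, and C7 bears N4 and the aryl ring.

In this class two molecules meet at the saddle point; its barriers here are measured from the separated molecules, at B3LYP-D3(BJ)/def2-SVP, gas phase, on that level's own geometries and harmonic frequencies. Vibrations keep half a quantum each even at absolute zero: the zero-point energy; its change on the way to the saddle point goes into the barrier. This step's barrier goes from 14.9 kcal/mol in electronic energy to 15.5 kcal/mol with zero-point energy: by +0.6 kcal/mol. In the 177 steps counted for this class the median correction is +0.7 kcal/mol, four in five from +0.5 kcal/mol to +0.9 kcal/mol; this step's correction lies inside that range. The rule to carry over: electronic barrier plus 0.7 kcal/mol gives the barrier with zero-point energy, within 0.2 kcal/mol for at least four in five counted steps. Tried on this step: 14.9 kcal/mol and 0.7 kcal/mol add up to 15.6 kcal/mol; the calculation gives 15.5 kcal/mol: 0.1 kcal/mol off, inside the margin.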